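How close can a forecast made from the structures alone come to the barrier and the bond lengths of this shift?

Let us begin with what the forecaster could see. It had the structures, the bonds that change, the level, the medium and the question. It had no number of the calculation, so it knew no energy, no length and no bond order. The step is drawn like this: `C=[CH:9][CH:1](NO)[N:5]=[C:2](C)C>>C=[CH:9][C:2](C)(C)/[N:5]=[CH:1]/NO`.

Read the left side first. C1 carries the hydroxylamino group, N5 and the vinyl group, which is attached through C9. N5 is double-bonded to C2, and C2 carries two methyl groups. On the right side, C9 is attached to C2, and the double bond to N5 now comes from C1. C2-C9 forms and C1-C9 breaks. C1-N5 rises to a double bond and C2-N5 drops to a single bond. C1, N5 and C2 make a chain of three atoms, and the vinyl group moves from one end of that chain to the other.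

The forecaster pictured the step as a shift of the vinyl carbon across a three-atom frame, with no cyclic six-electron array available. It reasoned that the migrating carbon would have to bridge both ends of the frame and stay partly bonded to each. It thought that a vinyl carbon could not easily invert its configuration to relieve the orbital mismatch. The forecaster concluded that the barrier would stand above that of a pericyclic transition state.

Some help was expected from the substituents. The forecaster argued that the hydroxylamino nitrogen would donate its lone pair into C1 as C1-C9 loosened. It thought that the two methyl groups would stabilise any radical or cationic character at C2. With one bond breaking and one forming between similar carbons, the two partial bonds should be of comparable length. The forecaster concluded that the transition state would be central, with the forming bond a little longer than the breaking one. For the two lengths the forecaster assumed a typical distance for a carbon bridging such a frame.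

Now to what the calculation gives, one item after the other. Energies are given in electronic energy at M06-2X/def2-TZVP//B3LYP-D3(BJ)/def2-SVP in the gas phase, unless something else is named, and a barrier is counted from the minimum at the reactant end of the path. The path runs in one stage, and the transition state carries a single imaginary frequency of 763i cm-1.

Start with the energies. Between the two ends of the path the calculation places a reaction energy in electronic energy between the minima at the two ends of the path at M06-2X/def2-TZVP//B3LYP-D3(BJ)/def2-SVP in the gas phase that comes to -6.6 kcal/mol. For the way up to the transition state it gives a barrier in electronic energy above the minimum at the reactant end of the path at M06-2X/def2-TZVP//B3LYP-D3(BJ)/def2-SVP in the gas phase that comes to 82.2 kcal/mol. The blind forecast of 42.0 kcal/mol for the barrier in electronic energy above the minimum at the reactant end of the path at M06-2X/def2-TZVP//B3LYP-D3(BJ)/def2-SVP in the gas phase lies 40.2 kcal/mol under the calculated value.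

Next come the lengths. Take the bond that breaks, where the optimised structures have C1-C9 measuring 1.51 Å at the reactant end of the path and C1-C9 measuring 1.79 Å at the transition state. The forecast of 2.15 Å for C1-C9 is 0.36 Å longer than the calculated value.

Now take the bond that forms, which has C2-C9 measuring 1.52 Å at the product end of the path and C2-C9 measuring 1.89 Å at the transition state. The forecast of 2.20 Å for C2-C9 is 0.31 Å longer than the calculated value.

What moves in the vibration that leads across the transition state? Of the stretching of the two forming and breaking bonds in the imaginary mode, C2-C9 makes up 48%, and of the stretching of the two forming and breaking bonds in the imaginary mode, C1-C9 makes up 52%.

That leaves the look of the transition state, and for this we need the bond orders. Charges are IAO charges and bond orders are Wiberg bond orders in the IAO basis, at B3LYP-D3(BJ)/def2-SVP. The two bonds to the migrating carbon stand as C2-C9 with a bond order of 0.52 at the transition state and C1-C9 with a bond order of 0.61. The two bonds to N5 stand as C1-N5 with a bond order of 1.23 and C2-N5 with a bond order of 1.26.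

How far has each bond to the migrating carbon come? C2-C9 has covered 52% of the way to its product bond order, and C1-C9 has covered 39% of the way to its product bond order. On average the two forming and breaking bonds stand at 45% of their change in bond order, and the calculation adds a synchronicity of 0.85 at the transition state.

Where along the path does that place the transition state? The blind forecast that the transition state would be central holds: the transition state is central.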